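A: Begin with what the forecaster could see: the two drawn structures, the bonds that change, and what was asked. It saw nothing of the calculation. The reactant is `N/[N:4]=[C:5](\N)[CH2:6][CH3:1]` and the product is `N[N:4]([C:5](N)=[CH2:6])[CH3:1]`.

B: Read the drawing for me.

A: In the reactant the methyl carbon C1 is bonded to C6, C6 to C5, and C5 carries a double bond to N4. In the product C1 sits on N4. So C6-C1 breaks and C1-N4 forms. C6-C5 rises to a double bond, and C5-N4 drops to a single bond. The reacting atoms C1, C6, C5 and N4 form a ring of four atoms at the transition state.

B: How did the forecaster get from there to a barrier?

A: The forecaster reasoned that a methyl group shifting from carbon to nitrogen through so small a ring would be electronically unfavourable. It thought that the lone pair on N4 might give some relief by attacking the methyl carbon in a substitution-like manner. The forecaster judged that the displacement would have to come from the front side of C1, and it expected that to be costly. The climb should therefore be very high, in the forecaster's view.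

B: And the two partial bonds?

A: The forecaster pictured the methyl group floating beside the three-atom fragment, with both contacts expected to be strongly stretched. It expected the breaking carbon-carbon contact to be markedly elongated. The forming contact to nitrogen should be the shorter of the two, the forecaster argued, because bonds to nitrogen would be intrinsically shorter.

B: What about the position of the transition state?

A: The forecaster thought that the product would lie above the reactant, since a conjugated carbon-nitrogen double bond would be traded for a carbon-carbon double bond. It reasoned that this should push the transition state toward the product. The forecaster judged the two stretches to be close to balanced with a lean toward the product, and it concluded that the transition state would be late.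

The RGD1 data set reports no path followed from this saddle point at a DFT level; it assigned the saddle point to this reaction with a trained classifier. The saddle point and the energies are the set's: electronic energies at B3LYP-D3/TZVP in the gas phase, each side as the set optimised it. Ours, at B3LYP-D3(BJ)/def2-SVP on the set's geometries, are the bond orders (Wiberg, IAO basis) and the IAO charges.

B: Geometry, then. What does the new contact look like?

A: The optimised saddle point has a C1-N4 distance of 2.13 Å at the transition state. The forecast of 2.05 Å for C1-N4 was 0.08 Å too short, which counts as a hit.

B: Now the bond that is given up.

A: For that one the calculation finds a C6-C1 distance of 2.41 Å. On this length, the forecast of 2.25 Å for C6-C1 was 0.16 Å too short.

B: Lengths of different bond types are awkward to set side by side. What do the bond orders say?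

A: The saddle point shows C1-N4 with a bond order of 0.43 and C6-C1 with a bond order of 0.44. The two bonds of the backbone appear as C6-C5 with a bond order of 1.28 and C5-N4 with a bond order of 1.43.

B: And as shares of each bond's change?

A: C1-N4 stands at 43% of its change in bond order, and C6-C1 stands at 57% of its change in bond order. On average the two forming and breaking bonds stand at 50% of their change in bond order. The same analysis yields a synchronicity of 0.86 at the transition state.

B: Where does that place the saddle point?

A: The blind forecast that the transition state would be late does not hold: the saddle point is central.

B: The energies remain. Take the two sides before the climb.

A: Between reactant and product the data set has a reaction energy of 20.4 kcal/mol. For the way back there is a reverse barrier of 69.8 kcal/mol above the product.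

B: How high is the forward step?

A: The saddle point stands for a barrier of 90.2 kcal/mol above the reactant. As to that height, the blind forecast of 90.0 kcal/mol for the barrier was 0.2 kcal/mol too low, which counts as a hit.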